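One position varies in this series: the substituent on the methylene carbon next to the carbonyl carbon of the aldehyde partner. Five groups are tried there: fluoro, 3-fluorophenyl, 4-bromophenyl, dimethylcarbamoyl and pentafluorophenyl. The other partner stays the same throughout, a diene with a nitro group at one end. The fluoro member can stand as the drawing for all five: `O=[N+]([O-])/[CH:2]=[CH:8]/[CH:7]=[CH2:9].FC[CH:4]=[O:1]>>O=[N+]([O-])[C@H:2]1[CH:8]=[CH:7][CH2:9][O:1][C@H:4]1CF`. Its diene is `O=[N+]([O-])/[CH:2]=[CH:8]/[CH:7]=[CH2:9]` and its aldehyde is `FC[CH:4]=[O:1]`, and every member uses the same labels for the reacting atoms.

The labels can be read along the chain. The diene runs C2, C8, C7, C9, with the nitro group on C2 and a terminal methylene at C9. The aldehyde brings in C4 and O1. Two bonds form in each member: C2-C4 forms between the carbon that bears the nitro group and the aldehyde carbon, and C9-O1 forms between the other end of the diene and the aldehyde oxygen. As drawn, C2-C8 drops to a single bond, C7-C9 drops to a single bond, C4-O1 drops to a single bond, and C8-C7 rises to a double bond. At the transition state the reacting atoms form a ring of six atoms in every member. The product of the fluoro member is `O=[N+]([O-])[C@H:2]1[CH:8]=[CH:7][CH2:9][O:1][C@H:4]1CF`, a ring of five carbons and one oxygen, with the nitro group on C2 and the substituted methylene on C4.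

The group that changes stands on that methylene, bonded to C4. The methylene itself stays outside the new ring, and the diene side carries no change at all. As drawn, the five groups fall into three kinds. In the fluoro member a fluorine atom sits directly on the methylene. In the dimethylcarbamoyl member, `CN(C)C(=O)CC=O`, the methylene carries a carbonyl carbon, which in turn bears a nitrogen with two methyl groups. The remaining three members carry a benzene ring on the methylene. In `O=CCc1cccc(F)c1` one fluorine stands two ring positions along from the point of attachment, in `O=CCc1ccc(Br)cc1` one bromine stands directly opposite that point, and in `O=CCc1c(F)c(F)c(F)c(F)c1F` fluorine occupies all five remaining ring carbons.

Several questions are open. How high is the barrier in each member? Where does the transition state lie, and how evenly do the two new bonds change there? Does the energy of the whole reaction go along with the barrier?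

For the energies that come next, the level is ωB97M-V/def2-TZVP//B3LYP-D3(BJ)/def2-SVP in the gas phase, the energies are given in electronic energy and a barrier is counted from the separated molecules, unless something else is named. The members are compared by their endo transition states, and the exo ones are left out. The fluoro member comes to a barrier of 23.0 kcal/mol in electronic energy above the separated molecules at ωB97M-V/def2-TZVP//B3LYP-D3(BJ)/def2-SVP in the gas phase for the fluoro member. For the two benzene-ring members with a single halogen, the barrier in electronic energy above the separated molecules at ωB97M-V/def2-TZVP//B3LYP-D3(BJ)/def2-SVP in the gas phase for the 3-fluorophenyl member, 20.7 kcal/mol, and that for the 4-bromophenyl member, 20.2 kcal/mol, are about the same. The two remaining members form a pair of their own: the barrier in electronic energy above the separated molecules at ωB97M-V/def2-TZVP//B3LYP-D3(BJ)/def2-SVP in the gas phase for the dimethylcarbamoyl member, 22.1 kcal/mol, and that for the pentafluorophenyl member, 21.6 kcal/mol, are about the same. Across the five, the calculation finds a range of 2.8 kcal/mol between the lowest and the highest value of the barrier in electronic energy above the separated molecules at ωB97M-V/def2-TZVP//B3LYP-D3(BJ)/def2-SVP in the gas phase in the series.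

The next quantity is a single length at the transition state. What distance separates the diene end from the aldehyde oxygen there? The optimised structures have a C9-O1 distance of 1.98 Å at the transition state of the fluoro member, a C9-O1 distance of 1.95 Å at the transition state of the 3-fluorophenyl member and a C9-O1 distance of 1.94 Å at the transition state of the 4-bromophenyl member. Beside these stand a C9-O1 distance of 1.92 Å at the transition state of the dimethylcarbamoyl member and a C9-O1 distance of 1.92 Å at the transition state of the pentafluorophenyl member.

How far the bonds have come needs a measure: charges are IAO charges and bond orders are Wiberg bond orders in the IAO basis, at B3LYP-D3(BJ)/def2-SVP. Where does the saddle point lie on the way from the reactants to the product? In this series, the transition state is central in all five members. Counted by bond order, on average the two forming bonds stand at 41% of their change in bond order at the transition state of the fluoro member, and on average the two forming bonds stand at 43% of their change in bond order at the transition state of the 3-fluorophenyl member. By the same count, on average the two forming bonds stand at 43% of their change in bond order at the transition state of the 4-bromophenyl member, and on average the two forming bonds stand at 44% of their change in bond order at the transition state of the dimethylcarbamoyl member. The remaining member adds that on average the two forming bonds stand at 44% of their change in bond order at the transition state of the pentafluorophenyl member.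

How evenly do the two new bonds change? The scale for this is the synchronicity of each saddle point. The structures show a synchronicity of 0.95 at the transition state of the fluoro member, a synchronicity of 0.98 at the transition state of the 3-fluorophenyl member and a synchronicity of 0.98 at the transition state of the 4-bromophenyl member. The other two show a synchronicity of 0.98 at the transition state of the dimethylcarbamoyl member and a synchronicity of 0.97 at the transition state of the pentafluorophenyl member. On the pair of new bonds itself, C9-O1 and C2-C4 are about equally far along at the transition state of the dimethylcarbamoyl member, and at the transition state of the pentafluorophenyl member, C9-O1 and C2-C4 are about equally far along.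

A charge comes next, that of the aldehyde carbon, the atom nearest to the varied group among those that react. The calculation assigns C4 with a charge of 0.16 e at the transition state of the fluoro member, C4 with a charge of 0.19 e at the transition state of the 3-fluorophenyl member and C4 with a charge of 0.18 e at the transition state of the 4-bromophenyl member. The remaining two structures have C4 with a charge of 0.19 e at the transition state of the dimethylcarbamoyl member and C4 with a charge of 0.19 e at the transition state of the pentafluorophenyl member.

The last quantity belongs to the two ends of the path: the energy of the reaction. The path of the fluoro aldehyde ends at a reaction energy of -27.8 kcal/mol in electronic energy between the separate, relaxed molecules of the two sides at ωB97M-V/def2-TZVP//B3LYP-D3(BJ)/def2-SVP in the gas phase for the fluoro member. The two benzene-ring members with a single halogen come to a reaction energy of -27.5 kcal/mol in electronic energy between the separate, relaxed molecules of the two sides at ωB97M-V/def2-TZVP//B3LYP-D3(BJ)/def2-SVP in the gas phase for the 3-fluorophenyl member and a reaction energy of -27.9 kcal/mol in electronic energy between the separate, relaxed molecules of the two sides at ωB97M-V/def2-TZVP//B3LYP-D3(BJ)/def2-SVP in the gas phase for the 4-bromophenyl member. The other two come to a reaction energy of -30.5 kcal/mol in electronic energy between the separate, relaxed molecules of the two sides at ωB97M-V/def2-TZVP//B3LYP-D3(BJ)/def2-SVP in the gas phase for the dimethylcarbamoyl member and a reaction energy of -26.6 kcal/mol in electronic energy between the separate, relaxed molecules of the two sides at ωB97M-V/def2-TZVP//B3LYP-D3(BJ)/def2-SVP in the gas phase for the pentafluorophenyl member. Does the reaction energy go along with the barrier here? Among the five members, in three of the four pairs that differ in both, the lower barrier in electronic energy above the separated molecules at ωB97M-V/def2-TZVP//B3LYP-D3(BJ)/def2-SVP in the gas phase goes with the higher reaction energy between the separate, relaxed molecules of the two sides, in the other one with the lower; in two further pairs the barrier differs though the reaction energy does not.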